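Groups at the reacting atoms come up front, straight off the drawing: `C/[N+:4]([CH2-:3])=[CH:7]\C#N.C[C:9](C)=[CH2:6]>>C[N:4]1[CH2:3][CH2:6][C:9](C)(C)[C@@H:7]1C#N`.

The step drawn here, read from left to right, is a 1,3-dipolar cycloaddition of an azomethine ylide to an alkene.

The ylide `[CH2-:3]/[N+:4](C)=[CH:7]/C#N` is a chain of three atoms: C3, N4, C7. C3 is a methylene end with two hydrogens, and it carries the formal negative charge. N4, in the middle, carries the formal positive charge and a methyl group. C7 has one hydrogen and the cyano group, and it is joined to N4 by the double bond as drawn. So the two ends of this chain differ: one has only hydrogens on it, the other has the cyano group.

The ends of the alkene `[CH2:6]=[C:9](C)C` differ as well. C6 is a methylene end with two hydrogens. C9 bears two methyl groups and no hydrogen. C9 and C6 are joined by the double bond of this molecule.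

Now the bonds. C7-C9 forms, between the carbon with the cyano group and the carbon with the two methyl groups. C3-C6 forms, between the two methylene ends. These are two new carbon-carbon bonds, one at each end of the three-atom chain, and they belong to the same step. C9-C6 drops to a single bond, and so does N4-C7. No atom is lost from either molecule: everything on the left ends up in the one product.

The product `C[N:4]1[CH2:3][CH2:6][C:9](C)(C)[C@@H:7]1C#N` is a saturated five-membered ring with one nitrogen in it. Going round it, the atoms are N4, C3, C6, C9, C7 and back to N4. N4 still has its methyl group. C3 and C6 are now two neighbouring methylene groups of the ring. C9 still has both methyl groups and has no hydrogen, so it is a quaternary carbon. C7 still has its hydrogen and the cyano group, and it is drawn as a stereocentre with one defined configuration. The formal charges of the ylide are gone: the product is drawn neutral, with no charge on any atom.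

Energies are electronic, at B3LYP-D3(BJ)/def2-SVP in the gas phase, counted from the complex of the two partners; how far a bond has come means the share made of its change in Wiberg bond order between the path's two ends.

7.5 kcal/mol up to the saddle point, -43.3 kcal/mol from end to end of the path.

The saddle point has C7-C9 at 2.54 Å (bond order 0.22) and C3-C6 at 2.29 Å (bond order 0.33).

The 258 steps of its class, computed alike, have a median of 27% for how far the two forming bonds have come at the saddle point, and eight of ten lie between 20% and 30%; here it is 28% on the mean: this step lies inside that span.

Of these steps the half with a reaction energy of -43.0 kcal/mol or under has its saddle points at a median of 26%, the other half at 27%: within a point of each other: in this class the two halves do not part; this step is of the more downhill half.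

From class to class: of the 87 classes computed alike, the third whose median reaction energies are the most downhill (-107.9 kcal/mol to -31.5 kcal/mol) has its classes' saddle points at a median of 27%, the middle third 39%, the third at the uphill end (-9.5 kcal/mol to +39.7 kcal/mol) 51%; this step's class, at -43.0 kcal/mol, is of the first third; for related steps textbooks know this direction, the more downhill the earlier the saddle point, as the Hammond postulate.

Eight of ten or more of the steps of this step's class keep within 7 points of its median; allow for as much on a next step of the class. For steps of this kind the more reliable ωB97M-V/def2-TZVP puts the reaction energy about 9 kcal/mol lower than B3LYP-D3(BJ)/def2-SVP does, which would make it about -52 kcal/mol for this step. At ωB97M-V/def2-TZVP the median reaction energy for this step's class would be about -52 kcal/mol in place of -43.0 kcal/mol.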